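Both paths start from the same two molecules, `CS[C:8]#[CH:7]` and `C[S:3][OH:9]`. In the alkyne, C8 carries a methylthio group and C7 carries a hydrogen. In the partner, S3 carries a methyl group and the hydroxyl group O9-H9. Each path forms two bonds and breaks one, and the bond that breaks is the same in both: O9-H9. In each case H9 moves from O9 to one carbon of the triple bond, S3 bonds to the other carbon, and O9 ends up doubly bonded to S3. Each product is drawn with a carbon-carbon double bond in place of the triple bond.

The fork lies in which carbon takes which atom. The sulfur at less substituted carbon path is `CS[C:8]#[CH:7].C[S:3][OH:9]>>CS/[CH:8]=[CH:7]/[S@@:3](C)=[O:9]`. Here C7-S3 forms and C8-H9 forms, which gives `CS/C=C/[S@@](C)=O`, with one sulfur group on each alkene carbon. The sulfur at more substituted carbon path is `CS[C:8]#[CH:7].C[S:3][OH:9]>>CS[C:8](=[CH2:7])[S@@:3](C)=[O:9]`. Here C8-S3 forms and C7-H9 forms, which gives `[CH2:7]=[C:8](SC)[S@@:3](C)=[O:9]`, with both sulfur groups on C8 and a terminal methylene at C7.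

The drawings leave several questions open. How long are the changing bonds at each saddle point? Does the new carbon-sulfur bond keep pace with the transfer of the hydrogen, or does one of them run ahead? How high is each barrier, and do the two products differ in energy? For the progress of each bond, the bond orders are of Wiberg's kind, in the IAO basis, at B3LYP-D3(BJ)/def2-SVP.

Take the sulfur at less substituted carbon path. The optimised structure has 1.56 Å for C8-H9 and 2.30 Å for C7-S3 and 1.09 Å for O9-H9 at the transition state of the sulfur at less substituted carbon path. How far has each bond come? C7-S3 stands at 50% of its change in bond order. For the moving hydrogen, C8-H9 stands at 28% of its change in bond order, and O9-H9 stands at 28% of its change in bond order. At the transition state of the sulfur at less substituted carbon path, C8-H9 and O9-H9 are about equally far along. As for the new bond to sulfur, C7-S3 is further along than C8-H9 at the transition state of the sulfur at less substituted carbon path, and C7-S3 is further along than O9-H9 at the transition state of the sulfur at less substituted carbon path.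

The sulfur at more substituted carbon path has a saddle point of its own, with 1.46 Å for C7-H9 and 2.44 Å for C8-S3 and 1.15 Å for O9-H9 at the transition state of the sulfur at more substituted carbon path. What progress do these bonds show? C8-S3 stands at 41% of its change in bond order. For the moving hydrogen, C7-H9 stands at 37% of its change in bond order, and O9-H9 stands at 37% of its change in bond order. O9-H9 and C7-H9 are about equally far along at the transition state of the sulfur at more substituted carbon path. Where do the two saddle points stand along their paths? The transition state is early in both paths.

Energies come next. Unless something else is named, an energy here is an electronic energy at ωB97M-V/def2-TZVP on geometries from B3LYP-D3(BJ)/def2-SVP in the gas phase and a barrier is counted from the separated molecules. The two barriers stand side by side in the calculation: from the sulfur at more substituted carbon path to the sulfur at less substituted carbon path the barrier in electronic energy above the separated molecules at ωB97M-V/def2-TZVP//B3LYP-D3(BJ)/def2-SVP in the gas phase goes down by 2.1 kcal/mol, from 11.6 kcal/mol to 9.5 kcal/mol. The sulfur at less substituted carbon path is favoured over the sulfur at more substituted carbon path, of the paths computed. The functional used for the geometries also gives a pair of barriers: the barrier in electronic energy above the separated molecules at B3LYP-D3(BJ)/def2-SVP in the gas phase on the sulfur at more substituted carbon path, 4.2 kcal/mol, and that on the sulfur at less substituted carbon path, 3.8 kcal/mol, are about the same. Turning to the two products, the reaction energy in electronic energy between the separate, relaxed molecules of the two sides at ωB97M-V/def2-TZVP//B3LYP-D3(BJ)/def2-SVP in the gas phase on the sulfur at more substituted carbon path, -32.3 kcal/mol, and that on the sulfur at less substituted carbon path, -32.7 kcal/mol, are about the same.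

What sets the two saddle points apart at the one bond that breaks on both paths? O9-H9 at the transition state of the sulfur at more substituted carbon path, 1.15 Å, is longer than that bond at the transition state of the sulfur at less substituted carbon path, 1.09 Å. In terms of progress, the share of its change in bond order that O9-H9 has made at the transition state of the sulfur at less substituted carbon path, 28%, is smaller than that at the transition state of the sulfur at more substituted carbon path, 37%. Does the O9-H9 distance at the transition state go along with the barrier in this pair?

In this pair the lower barrier in electronic energy above the separated molecules at ωB97M-V/def2-TZVP//B3LYP-D3(BJ)/def2-SVP in the gas phase goes with the shorter O9-H9 distance at the transition state.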